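`C[Si:2](C)(C)[C:8](C1CCCC1)=[O:9]`

Si2-O9 has to be made and Si2-C8 has to be broken in the reaction as drawn, `C[Si:2](C)(C)[C:8](C1CCCC1)=[O:9]>>C[Si:2](C)(C)[O:9][C:8]C1CCCC1`. As drawn, from left to right, this step is a 1,2-shift of silicon from carbon to oxygen in an acylsilane. In the reactant, `C[Si:2](C)(C)[C:8](=[O:9])C1CCCC1`, the silicon atom Si2 carries three methyl groups, and C8 completes its four neighbours. C8 is a carbonyl carbon: it is double-bonded to O9, singly bonded to Si2, and singly bonded to one carbon of a cyclopentyl group, and it bears no hydrogen. That ring is saturated and has five carbons. O9 has C8 as its sole neighbour. Three atoms carry all the bond changes: Si2, C8 and O9. The three methyl groups remain on silicon on both sides of the arrow, the cyclopentyl group remains on C8, and none of their bonds changes. Si2-O9 forms, Si2-C8 breaks, and C8-O9 drops to a single bond. Nothing enters or leaves, and neither structure is drawn with a formal charge, so the product is an isomer of the reactant. In the product, `C[Si:2](C)(C)[O:9][C:8]C1CCCC1`, O9 bears Si2 and C8, and C8 is left with two neighbours, O9 and the ring carbon, with no multiple bond drawn to either. The two drawings fix the end points of the step and leave open how the three changes are timed between them. Counted from the reactant at its lowest located minimum; in this class one molecule passes through the saddle point; all at B3LYP-D3(BJ)/def2-SVP in the gas phase, the geometries and harmonic frequencies too. Zero-point energy is what a molecule's vibrations keep at absolute zero; a barrier takes in its change from starting point to saddle point. A correction of -1.2 kcal/mol leads from 37.4 kcal/mol in electronic energy to 36.2 kcal/mol with zero-point energy. Four in five of 81 counted reactions of the class show a correction from -1.1 kcal/mol to -0.4 kcal/mol, median -0.7 kcal/mol. For a further reaction of the class: its electronic barrier less 0.7 kcal/mol, margin 0.4 kcal/mol: enough in at least four of five counted reactions. Here: 36.7 kcal/mol with the median correction, 36.2 kcal/mol by the calculation: 0.5 kcal/mol apart, outside the margin. B3LYP-D3(BJ)/def2-SVP puts this step's electronic barrier too high: on the same geometries ωB97M-V/def2-TZVP gives 30.0 kcal/mol.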